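The question is which bonds have to be made and broken, and between which labelled atoms, in `COC(=O)[N-:4]/[N+:9](C)=[N:1]/C.CS[C:3]#[CH:7]>>COC(=O)[N:4]1[N:9](C)[N:1](C)[C:3](SC)=[CH:7]1`.

As drawn, from left to right, this step is a 1,3-dipolar cycloaddition of an azimine to an alkyne.

Two bonds are to be made, N1-C3 and N4-C7, and no bond has to break. In the azimine, the chain of nitrogens runs from N4 through N9 to N1. N4 carries the formal negative charge and a methoxycarbonyl group, N9 carries the formal positive charge and a methyl group, and N1 carries a methyl group and is joined to N9 by a double bond. In the terminal alkyne, C3, the partner of N1, bears a methylthio group, and C7, the partner of N4, bears a hydrogen. N1-N9 drops to a single bond, and C3-C7, a triple bond in the alkyne, is drawn as a double bond in the product. The product carries neither formal charge and is a five-membered ring of three nitrogens and two carbons.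

The zero of every barrier is the separated molecules; the geometries are those optimised in the gas phase, and a solvent model enters by single-point energies on them; all barriers rest on electronic energies from B3LYP-D3(BJ)/def2-SVP. This step's barrier is 4.4 kcal/mol in the gas phase and 7.1 kcal/mol in a conductor-like polarizable continuum model of toluene, and the shift is +2.7 kcal/mol. With 406 steps of this class counted, a median shift of +2.0 kcal/mol is found, and a span of +0.8 kcal/mol to +3.3 kcal/mol for eight of ten; this step, itself counted, lies within that span. Turning to a further step of this class, its barrier in the gas phase plus 2.0 kcal/mol stands for the one in the conductor-like model of toluene, plus or minus 1.3 kcal/mol (so far does the span reach from its median); that margin is on the change of medium alone; more than half of the median shift is margin here (1.3 kcal/mol of 2.0 kcal/mol): the direction carries to a further step, the size much less so. With this step's own numbers the rule reads 4.4 kcal/mol plus 2.0 kcal/mol, or 6.4 kcal/mol, beside 7.1 kcal/mol computed in the conductor-like model of toluene; the gap, 0.7 kcal/mol, lies inside the margin; without the 2.0 kcal/mol of the rule the gap is 2.7 kcal/mol.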